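A: Start with the bonds. In `CC1(C)O[C:3]12[O:6][C:7](N)=[CH:9]2` two ring bonds have to go: C3-C9 breaks and C7-O6 breaks. No bond is marked as new between the fragments.

B: And the two bonds that stay?

A: C3-O6 rises to a double bond, giving the carbonyl group of `CC1(C)O[C:3]1=[O:6]`. C7-C9 is drawn double in the reactant and triple in `N[C:7]#[CH:9]`. The whole step is `CC1(C)O[C:3]12[O:6][C:7](N)=[CH:9]2>>CC1(C)O[C:3]1=[O:6].N[C:7]#[CH:9]`.

B: C3 is the spiro atom, then. It belongs to the three-membered ring with the two methyl groups and to the four-membered ring that holds O6, C7 and C9.

A: Yes. The three-membered ring is kept, and the amino group stays on C7 throughout.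

B: What does the saddle point look like?

A: The reacting atoms C3, O6, C7 and C9 form a ring of four atoms there. The saddle point and the minima on both sides of it were optimised at B3LYP-D3(BJ)/def2-SVP in the gas phase. The other levels are single points on those geometries.

B: So the open questions are these. How high is the barrier for splitting the ring? And how does the number differ when the same structures are evaluated at another level?

A: A word on conventions beforehand: what follows is electronic energy at B3LYP-D3(BJ)/def2-SVP in the gas phase wherever nothing else is named, with each barrier counted from the minimum at the reactant end of the path.

B: Take the dispersion term, then the two levels with the other basis set. What does the term do?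

A: In the calculation, at B3LYP-D3(BJ)/def2-SVP, in electronic energy, the D3(BJ) dispersion term moves the barrier, counted from the minimum at the reactant end of the path, by 0.7 kcal/mol, which counts as about the same.

B: Next level.

A: Here set against B3LYP-D3(BJ)/def2-SVP, M06-2X/def2-TZVP//B3LYP-D3(BJ)/def2-SVP raises the barrier, counted from the minimum at the reactant end of the path, by 2.0 kcal/mol, both in electronic energy in the gas phase.

B: And the remaining one?

A: For that one, set against B3LYP-D3(BJ)/def2-SVP, ωB97M-V/def2-TZVP//B3LYP-D3(BJ)/def2-SVP raises the barrier, counted from the minimum at the reactant end of the path, by 2.2 kcal/mol, both in electronic energy in the gas phase.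

B: Now the barriers themselves, in the same order of levels.

A: Computed throughout, on the geometries optimised at B3LYP-D3(BJ)/def2-SVP, the saddle point's and those of the minima on both sides, the barrier in electronic energy above the minimum at the reactant end of the path in the gas phase comes to 49.0 kcal/mol at B3LYP-D3(BJ)/def2-SVP, 49.7 kcal/mol at B3LYP/def2-SVP, 51.0 kcal/mol at M06-2X/def2-TZVP and 51.2 kcal/mol at ωB97M-V/def2-TZVP.

B: What about the energy of the two fragments relative to the spiro compound? Begin with the level of the geometries.

A: The optimised minima yield a reaction energy in electronic energy between the minima at the two ends of the path at B3LYP-D3(BJ)/def2-SVP in the gas phase that comes to 12.6 kcal/mol.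

B: With the dispersion term left out?

A: That single point has a reaction energy in electronic energy between the minima at the two ends of the path at B3LYP/def2-SVP//B3LYP-D3(BJ)/def2-SVP in the gas phase that comes to 12.7 kcal/mol.

B: And the two other levels?

A: One of them comes with a reaction energy in electronic energy between the minima at the two ends of the path at M06-2X/def2-TZVP//B3LYP-D3(BJ)/def2-SVP in the gas phase that comes to 15.0 kcal/mol.

B: The other?

A: It closes the series with a reaction energy in electronic energy between the minima at the two ends of the path at ωB97M-V/def2-TZVP//B3LYP-D3(BJ)/def2-SVP in the gas phase that comes to 15.2 kcal/mol.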